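A: The forecaster thought of a cycle of six atoms on seeing `COC[C@H:5](C)[CH2:6][O:7][C:9](C)=[O:3]>>COC[C:5](C)=[CH2:6].C[C:9](=[O:7])[OH:3]`.

B: The step drawn here, read from left to right, is an ester pyrolysis (syn elimination of an acid from a carboxylic or carbonic ester). What does the drawing itself give at the reacting atoms?

A: C5 carries H5, a methyl group and a methoxymethyl group, and it is bonded to C6. C6 carries O7. O7 is bonded to C9, and C9 carries the carbonyl oxygen O3. H5-O3 forms, while H5-C5 and C6-O7 break. C5-C6 rises to a double bond. O7-C9 rises to a double bond. C9-O3 drops to a single bond.

B: How did the forecaster get from those structures to a barrier?

A: The forecaster reasoned that the alkyl groups on C5 would support partial positive charge at the carbon end. It expected that support to lower the barrier somewhat. The forecaster judged that the ether oxygen would exert only a mild pull against it.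

B: And the lengths at the top of the climb?

A: The forecaster pictured C6-O7 as stretched beyond a normal single bond and still unsevered. H5-C5 would be lengthened with H5 drawn toward O3.

B: Where on the path would that put the transition state?

A: The forecaster reasoned that bond breaking would be substantial with the products not yet formed. It concluded that the transition state should sit midway between reactant and product.

B: Now the calculation. What kind of path does it find?

A: The path runs in one stage. The saddle point has a single imaginary frequency of 1295i cm-1.

B: How high is it?

A: What follows is electronic energy at ωB97M-V/def2-TZVP on geometries from B3LYP-D3(BJ)/def2-SVP in the gas phase wherever nothing else is named, with each barrier counted from the reactant at its lowest located minimum.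

B: Does a continuum around the molecule touch the barrier?

A: Going from the gas phase to the SMD (solvation model based on density) continuum model of acetonitrile at B3LYP-D3(BJ)/def2-SVP, in electronic energy, moves the barrier, counted from the reactant at its lowest located minimum, by 0.8 kcal/mol, which counts as about the same. Going from the gas phase to the SMD (solvation model based on density) continuum model of toluene at B3LYP-D3(BJ)/def2-SVP, in electronic energy, moves the barrier, counted from the reactant at its lowest located minimum, by 0.3 kcal/mol, which counts as about the same.

B: And across the functionals?

A: The barrier in electronic energy above the reactant at its lowest located minimum in the gas phase, always with the saddle point and the minima on both sides as optimised at B3LYP-D3(BJ)/def2-SVP, comes to 50.0 kcal/mol at B3LYP-D3(BJ)/def2-SVP, 48.0 kcal/mol at B3LYP-D3(BJ)/def2-TZVP, 50.0 kcal/mol at PBE0-D3(BJ)/def2-TZVP, 53.1 kcal/mol at ωB97X-D/def2-TZVP and 54.1 kcal/mol at ωB97M-V/def2-TZVP. The blind forecast of 44.0 kcal/mol for the barrier in electronic energy above the reactant at its lowest located minimum at ωB97M-V/def2-TZVP//B3LYP-D3(BJ)/def2-SVP in the gas phase came out 10.1 kcal/mol too low.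

B: What separates the two sides of the reaction?

A: The step carries a 16.7 kcal/mol reaction energy in electronic energy between the separate, relaxed molecules of the two sides at ωB97M-V/def2-TZVP//B3LYP-D3(BJ)/def2-SVP in the gas phase.

B: Take the bond to H5 on carbon next.

A: The path takes it from an H5-C5 distance of 1.10 Å at the reactant end of the path to an H5-C5 distance of 1.31 Å at the transition state. The forecast of 1.35 Å for H5-C5 came out 0.04 Å too long, which counts as a hit.

B: And the carbon-oxygen bond?

A: The path takes that one from a C6-O7 distance of 1.44 Å at the reactant end of the path to a C6-O7 distance of 1.99 Å at the transition state. The forecast of 2.00 Å for C6-O7 came out 0.01 Å too long, which counts as a hit.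

B: What about the approach of H5 to O3?

A: The saddle point shows an H5-O3 distance of 1.31 Å. The product end shows an H5-O3 distance of 0.98 Å at the product end of the path. Around C5-C6, the optimised structure shows an angle H5-C5-C6-O7 of -9° at the transition state.

B: Which atoms move in the imaginary mode?

A: Of the stretching of the three forming and breaking bonds in the imaginary mode, H5-O3 makes up 50%, and of the stretching of the three forming and breaking bonds in the imaginary mode, H5-C5 makes up 49%. For the remaining bond, of the stretching of the three forming and breaking bonds in the imaginary mode, C6-O7 makes up 1%.

B: How far have the bonds come?

A: Bond orders are Wiberg bond orders in the IAO basis and charges are IAO charges, at B3LYP-D3(BJ)/def2-SVP. The bond order of C6-O7 at the transition state, 0.38, is smaller than that of H5-C5, 0.45. The new bond to H5 stands at a bond order of 0.36 for H5-O3 at the transition state. The heavy-atom bonds of the cycle show a bond order of 1.33 for C5-C6, a bond order of 1.46 for O7-C9 and a bond order of 1.42 for C9-O3.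

B: Bond by bond, in terms of progress?

A: H5-O3 has made 46% of its change in bond order, H5-C5 has made 53% of its change in bond order, and C6-O7 has made 59% of its change in bond order.

B: And overall?

A: The three forming and breaking bonds have made 53% of their change in bond order on average. The structure also has a synchronicity of 0.93 at the transition state. The blind forecast that the transition state would be central holds: this is a central transition state.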